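The bonds to be made and broken are read from the reaction as drawn, `CC(=O)OCC[C@@:3]1(F)[N:5]=[N:4]1>>CC(=O)OCC[C:3]F.[N:5]#[N:4]`: C3-N5 and C3-N4 break, and neither product contains a bond between atoms that were unbonded in the reactant. As drawn, from left to right, this step is a loss of dinitrogen from a diazirine to a carbene. The reactant `CC(=O)OCC[C:3]1(F)[N:5]=[N:4]1` holds a three-membered ring of one carbon atom and two nitrogen atoms. In that ring, N4 and N5 are joined by a double bond, and each of them is bonded to C3. Outside the ring, C3 carries a fluorine atom and a chain of two methylene groups, and the second methylene group bears the single-bonded oxygen of an acetate ester. C3 has four neighbours on this side. The product side consists of two separate molecules. In the carbene `CC(=O)OCC[C:3]F`, C3 is bonded to two atoms, the fluorine atom and the carbon of the first methylene group, and it bears no hydrogen. The second product, `[N:5]#[N:4]`, consists of N4 and N5 alone. N5-N4 rises to a triple bond. No atom on either side carries a formal charge as drawn. All energies are electronic energies in the gas phase; a reaction energy is the difference between the separate, relaxed molecules of the two sides; one set of geometries, optimised at B3LYP-D3(BJ)/def2-SVP, serves both levels. The reaction energy of this step is 10.8 kcal/mol at M06-2X/def2-TZVP, 8.0 kcal/mol at ωB97M-V/def2-TZVP: the reaction energy shifts by -2.8 kcal/mol. Over 107 counted steps of this class, the median shift is -2.6 kcal/mol and eight of ten fall between -2.9 kcal/mol and -1.8 kcal/mol; this step, one of those counted, lies inside that span. As to a further step of the class, the estimate of the reaction energy at ωB97M-V/def2-TZVP is the value at M06-2X/def2-TZVP less 2.6 kcal/mol, allowing 0.8 kcal/mol (how far the span above reaches from its median); the margin tells how well the one level can stand in for the other in this class, not how accurate either is. Applied to this step, the rule turns 10.8 kcal/mol into 8.2 kcal/mol (less 2.6 kcal/mol), against 8.0 kcal/mol at ωB97M-V/def2-TZVP, 0.2 kcal/mol away, inside the margin.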